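Looking at the two structures, the forecaster thought of an oxygen substituent shifting from one carbon to another over a three-carbon unit. Let us put the drawing on the board and read it for ourselves. The reactant is `C=[C:5]=[C:2](C)[C:9](C)(N)[O:6]N`, and the product is `C=[C:5]([O:6]N)/[C:2](C)=[C:9](/C)N`. In the reactant O6 bears an amino group and is bonded to C9, and C9 bears a methyl group and an amino group. C9 is bonded to C2, and C2 is doubly bonded to C5. In the product O6 sits on C5. Between the two drawings C9-O6 breaks and C5-O6 forms. C2-C9 rises to a double bond, and C5-C2 drops to a single bond. The reacting atoms C9, O6, C5 and C2 make a ring of four at the saddle point.

Now the reasoning from the structures alone. The forecaster reasoned that a ring of four atoms would give poor overlap between the oxygen lone pair, the breaking bond and the pi system, and it reasoned that the intrinsic cost should be high. The forecaster argued that the amino group on C9 would stabilise positive character growing there. It thought that the amino group on O6 would make the oxygen a better nucleophile toward C5. The methyl groups were expected to help carry positive charge on the carbon framework. The forecaster judged that the formation of a conjugated product should pull the barrier down. The forecaster pictured breaking and making as about equally advanced, with charge spread evenly over the bridge. The two carbon-oxygen distances should then be alike and long, and the transition state should be central.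

We turn to the geometry at the saddle point, where the calculation gives lengths of 2.17 Å for C9-O6 and 1.96 Å for C5-O6 at the transition state. Before we talk about how much bonding is in those contacts, a word on definitions: bond orders are Wiberg bond orders in the IAO basis and charges are IAO charges, at B3LYP-D3(BJ)/def2-SVP on the data set's geometries. The calculation gives a bond order of 0.28 for C9-O6 at the transition state and a bond order of 0.40 for C5-O6. On how far each has come: C9-O6 has made 69% of its change in bond order, and C5-O6 has made 38% of its change in bond order. By this measure breaking runs ahead of making, whereas the forecaster had pictured the two as about equally advanced. For the pair we note that on average the two forming and breaking bonds stand at 53% of their change in bond order. The carbon framework shows a bond order of 1.16 for C2-C9 and a bond order of 1.55 for C5-C2. For the charges the calculation gives a charge of 0.28 e on C9, a charge of -0.44 e on O6 and a charge of 0.13 e on C5.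

How high is the saddle point? On the convention: what follows is electronic energy at B3LYP-D3/TZVP in the gas phase wherever nothing else is named, with each barrier counted from the reactant as the data set optimised it on its own. The saddle point and the energies, at B3LYP-D3/TZVP, come from the RGD1 data set, which assigned the saddle point to this reaction with a trained classifier and reports no path followed from it at a DFT level; ours, on the data set's geometries, are the bond orders and charges, at B3LYP-D3(BJ)/def2-SVP. The data set lists this step in the opposite direction: the side told here as the reactant is the one that it lists as the product, and the barrier told here is counted from the data set's own energies of the saddle point and of that side. For the climb the calculation gives a barrier of 38.7 kcal/mol in electronic energy at B3LYP-D3/TZVP in the gas phase (above the reactant as the data set optimised it on its own). Between the two sides it gives a -13.4 kcal/mol reaction energy in electronic energy at B3LYP-D3/TZVP in the gas phase (between the molecules of the two sides, each as the data set optimised it on its own). For the way back it gives a 52.1 kcal/mol reverse barrier in electronic energy at B3LYP-D3/TZVP in the gas phase (above the product as the data set optimised it on its own).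

Now we go through the items one at a time. On the barrier: the blind forecast of 36.0 kcal/mol for the barrier in electronic energy at B3LYP-D3/TZVP in the gas phase (above the reactant as the data set optimised it on its own) was 2.7 kcal/mol too low. On the breaking bond: the blind forecast of 2.05 Å for C9-O6 at the transition state was 0.12 Å too short, which counts as a hit. On the forming bond: the forecast of 2.05 Å for C5-O6 was 0.09 Å too long, which counts as a hit. On the position of the transition state: the blind forecast that the transition state would be central holds: this is a central transition state.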